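Let us start with what the forecaster had on the board and what it lacked. It had the two drawn structures, the bonds that change, the method and the medium. It had none of the computed quantities. The starting material is `C/C(=N/N)C1OC1C`, and with labels on the reacting atoms it reads `CC1O[CH:7]1/[C:3](C)=[N:9]\N`. We see a three-membered ring holding an oxygen, and one of its carbons, C7, is attached to C3. That carbon C3 bears a methyl group and is doubly bonded to N9, which in turn bears an amino group. The product is `CC1O[CH:7]1/[N+:9](N)=[C-:3]\C`. Here C7 is attached to N9, the drawn formal charges are negative on C3 and positive on N9, and the small ring is still there as drawn. Only two bonds are involved. C7-N9 forms. C7-C3 breaks. In other words, the ring carbon walks from one end of the double bond to the other.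

Now the reasoning from the drawing alone. The forecaster reasoned that a neutral molecule turning into a charge-separated one should be a costly change in energy. It reasoned that a saddle point on such a climb should sit late. The new bond to nitrogen was expected to be largely made there, and the old bond to carbon was expected to be largely gone. The forecaster thought that the oxygen on the migrating carbon would give only a small amount of help to the bridging arrangement. It thought that the amino group could ease the positive nitrogen of the product somewhat. The forecaster judged that the methyl group on the negative carbon would be a weak hindrance. The forecaster concluded that the step should be difficult, and it guessed a barrier on those grounds. For the geometry, the forecaster pictured C7 bridging the two ends of the double bond. It expected the forming bond to be a stretched single bond and the breaking bond to be extended beyond its normal length.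

We turn to the optimised structures, and we take the geometry before anything else. On the reactant side we find C7-C3 at 1.50 Å at the reactant end of the path. At the saddle point the same bond appears as C7-C3 at 1.98 Å at the transition state. For this breaking bond, the forecast of 1.98 Å for C7-C3 is exactly the calculated value and counts as a hit. The other bond to ask about is the one to nitrogen, and the saddle point has C7-N9 at 1.83 Å. The forecast of 1.70 Å for C7-N9 is 0.13 Å shorter than the calculated value and counts as a hit. For reference, the finished bond appears as C7-N9 at 1.47 Å at the product end of the path.

How far have the two bonds come in terms of bond order? A word on conventions is due here: bond orders are Wiberg bond orders in the IAO basis and charges are IAO charges, at B3LYP-D3(BJ)/def2-SVP. The saddle point carries a C7-N9 bond order of 0.51 at the transition state and a C7-C3 bond order of 0.36. Expressed as progress, the two forming and breaking bonds have made 60% of their change in bond order on average. On where the saddle point lies along the path, the blind forecast that the transition state would be late holds: this is a late transition state.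

That leaves the energies, and again the convention goes on the board before them: energies are given in electronic energy at ωB97M-V/def2-TZVP//B3LYP-D3(BJ)/def2-SVP in the gas phase, unless something else is named, and a barrier is counted from the minimum at the reactant end of the path. Between the two ends the calculation finds a 47.6 kcal/mol reaction energy in electronic energy between the minima at the two ends of the path at ωB97M-V/def2-TZVP//B3LYP-D3(BJ)/def2-SVP in the gas phase. How high is the climb to the saddle point? Across the three methods, the barrier in electronic energy above the minimum at the reactant end of the path in the gas phase, always with the saddle point and the minima on both sides as optimised at B3LYP-D3(BJ)/def2-SVP, comes to 99.3 kcal/mol at B3LYP-D3(BJ)/def2-SVP, 95.7 kcal/mol at M06-2X/def2-TZVP and 94.1 kcal/mol at ωB97M-V/def2-TZVP. Set against that last value, the blind forecast of 58.0 kcal/mol for the barrier in electronic energy above the minimum at the reactant end of the path at ωB97M-V/def2-TZVP//B3LYP-D3(BJ)/def2-SVP in the gas phase lies 36.1 kcal/mol under the calculated value.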